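I read the drawn structures before anything else. The reactant is `[OH:5][NH:2][CH2:4][NH2:8]`. N2 carries a hydroxyl group through O5 and one hydrogen. N2 is also bonded to the methylene carbon C4. C4 carries the amino group N8. The chain therefore reads O5, N2, C4, N8. The product is `[OH:5][CH2:4][NH:2][NH2:8]`. There the hydroxyl group sits on C4 and the amino group sits on N2. The bond between N2 and C4 is drawn in both structures, and I leave it alone.

Which bonds change? N2-O5 breaks. C4-N8 breaks. C4-O5 forms. N2-N8 forms. Two groups on neighbouring atoms trade places. The reacting atoms close a ring of four atoms at the saddle point. I commit to that picture and go on.

What would one expect from the structures alone? The forecaster reasoned that no pi system and no proton relay would help this exchange. It reasoned that the lone pairs could assist the breaking bonds only weakly, since overlap in a four-membered ring should be poor. The forecaster thought that two sigma bonds would have to be largely broken before the new ones pay anything back, so the barrier was expected to be costly. It reasoned further that a weak nitrogen-oxygen bond would be traded for a strong carbon-oxygen bond, and that this should take a little off the cost. On geometry, the forecaster judged C4-N8 to be the stronger of the two breaking bonds. It expected the weaker N2-O5 to have given up the greater share of its bond order at the saddle point. It also committed to a stretched length for each breaking bond.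

Now the saddle point itself. For the four ring distances the calculation gives 1.81 Å for N2-N8 and 2.03 Å for C4-O5 and 1.73 Å for C4-N8 and 2.13 Å for N2-O5 at the transition state. On the carbon-nitrogen bond that breaks: the forecast of 1.95 Å for C4-N8 is 0.22 Å longer than the calculated value. On the nitrogen-oxygen bond that breaks: the forecast of 1.85 Å for N2-O5 is 0.28 Å shorter than the calculated value.

Lengths of different kinds of bond are awkward to set side by side. I turn to bond orders. A word on what they mean here: the bond orders are of Wiberg's kind, in the IAO basis and the charges are IAO charges, at B3LYP-D3(BJ)/def2-SVP on the data set's geometries. For the two breaking bonds, the bond order of N2-O5 at the transition state, 0.31, is smaller than that of C4-N8, 0.58. For the two forming bonds, the bond order of C4-O5 at the transition state, 0.29, is smaller than that of N2-N8, 0.61.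

How far has each bond come? On the breaking pair: N2-O5 has made 72% of its change in bond order at the transition state, and C4-N8 has made 44% of its change in bond order. On these two bonds: the blind forecast that N2-O5 would be further along than C4-N8 at the transition state holds: N2-O5 is further along than C4-N8 at the transition state. On the forming pair: N2-N8 has made 59% of its change in bond order at the transition state, and C4-O5 has made 28% of its change in bond order. The oxygen is what I ask about next. The calculation gives O5 with a charge of -0.76 e, beside C4 with a charge of 0.07 e.

Which side does the saddle point look like? Over all the changing bonds, the four forming and breaking bonds have made 51% of their change in bond order on average, and the transition state is central.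

Only now the energies. The convention for them: the level is B3LYP-D3/TZVP in the gas phase and the energies are given in electronic energy, unless something else is named; a barrier is counted from the reactant as the data set optimised it on its own. The RGD1 data set gives the energies, at B3LYP-D3/TZVP; ours, on the set's geometries, are the bond orders and charges, at B3LYP-D3(BJ)/def2-SVP; the set assigned the saddle point to this reaction with a trained classifier, and it reports no path followed from it at a DFT level. How high is the climb? The calculation gives a 75.6 kcal/mol barrier in electronic energy at B3LYP-D3/TZVP in the gas phase (above the reactant as the data set optimised it on its own). On the height of the barrier: the blind forecast of 52.0 kcal/mol for the barrier in electronic energy at B3LYP-D3/TZVP in the gas phase (above the reactant as the data set optimised it on its own) lies 23.6 kcal/mol under the calculated value. How do the two sides compare? The calculation gives a reaction energy of -7.2 kcal/mol in electronic energy at B3LYP-D3/TZVP in the gas phase (between the molecules of the two sides, each as the data set optimised it on its own). For the way back the calculation gives a reverse barrier of 82.8 kcal/mol in electronic energy at B3LYP-D3/TZVP in the gas phase (above the product as the data set optimised it on its own).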